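`C[C:7]1=[CH:2][CH2:6][C:11](c2ccc(Br)cc2)=[CH:3][CH2:4]1`

A: Start with the ring as drawn. It has six carbons, and two of them carry the substituents: a methyl group on C7 and a bromophenyl group on C11.

B: And the hydrogens that leave?

A: H6 sits on C6 and H4 sits on C4. Those two atoms are the ring's methylene carbons. C6 is bonded to C11, which bears the bromophenyl group, and to C2. C4 is bonded to C7, which bears the methyl group, and to C3. So each reacting carbon has one substituted neighbour and one neighbour that carries a hydrogen.

B: Write the step out.

A: The step runs as `C[C:7]1=[CH:2][CH2:6][C:11](c2ccc(Br)cc2)=[CH:3][CH2:4]1>>C[c:7]1[cH:2][cH:6][c:11](-c2ccc(Br)cc2)[cH:3][cH:4]1.[H][H]`.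

B: What is it called?

A: The step drawn here, read from left to right, is a loss of dihydrogen from a cyclohexa-1,4-diene to an arene.

B: Which bonds must change as drawn?

A: H6-C6 breaks, C4-H4 breaks, and the new bond H6-H4 forms. Each of C6 and C4 gives up one hydrogen and keeps the other. The reactant has its two double bonds at C2-C7 and C3-C11, and the product ring is drawn as an arene.

B: So the two departing hydrogens start on different ring carbons and end up bonded to each other. That leaves three things open: how high the path goes, where its transition state lies, and how the two breaking bonds keep time with each other.

A: Then we follow the path from the reactant end. Energies are given in electronic energy at B3LYP-D3(BJ)/def2-SVP in the gas phase, unless something else is named, and a barrier is counted from the minimum at the reactant end of the path. Bond orders are Wiberg bond orders in the IAO basis.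

B: What do H6-H4, H6-C6 and C4-H4 show on the way to the transition state?

A: 25% into the stretch of the path in which the bonds change, the electronic energy at B3LYP-D3(BJ)/def2-SVP in the gas phase stands at 43.6 kcal/mol above the minimum at the reactant end of the path; H6-H4 is 1.19 Å long (bond order 0.25), H6-C6 is 1.39 Å long (0.63), C4-H4 is 1.40 Å long (0.62).

B: Where does the transition state lie?

A: The transition state lies at 35% of the stretch of the path in which the bonds change, and judged by how far the bond changes have come, the transition state is central.

B: How high is it?

A: The calculation gives a barrier in electronic energy above the minimum at the reactant end of the path at B3LYP-D3(BJ)/def2-SVP in the gas phase that comes to 46.4 kcal/mol. Beside it stands a barrier in electronic energy above the minimum at the reactant end of the path at ωB97M-V/def2-TZVP//B3LYP-D3(BJ)/def2-SVP in the gas phase that comes to 50.0 kcal/mol.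

B: Do H6-C6 and C4-H4 change together, or one after the other?

A: Along the path C4-H4 and H6-C6 change together. H6-C6 reaches half of its change at 35% of the stretch of the path in which the bonds change, and C4-H4 reaches half of its change at 35% of that stretch. At the transition state, C4-H4 and H6-C6 are about equally far along.

B: What of H6-H4 on the far side of the transition state?

A: 73% into the stretch of the path in which the bonds change, the electronic energy at B3LYP-D3(BJ)/def2-SVP in the gas phase stands at 32.3 kcal/mol above the minimum at the reactant end of the path; H6-H4 is 0.78 Å long (bond order 0.86), H6-C6 is 1.90 Å long (0.10), C4-H4 is 1.91 Å long (0.10). The point at 73% of that stretch is not the path's end: its energy stands 34.0 kcal/mol above the minimum at the product end of the path. The calculation finds a reaction energy in electronic energy between the minima at the two ends of the path at B3LYP-D3(BJ)/def2-SVP in the gas phase that comes to -1.7 kcal/mol.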